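In the first reactant, `C[N+:4](=[CH2:5])[N-:1]C(=O)C(F)(F)F`, N4 carries a methyl group and a positive formal charge and is double-bonded to the methylene end C5, while its neighbour N1 carries a negative formal charge and the trifluoroacetyl group. In the second reactant, `Clc1cccc([C:3]#[CH:9])c1`, the triple bond C3-C9 ends in a hydrogen at C9, and C3 bears the chlorophenyl group. The step as drawn is `C[N+:4](=[CH2:5])[N-:1]C(=O)C(F)(F)F.Clc1cccc([C:3]#[CH:9])c1>>C[N:4]1[CH2:5][C:3](c2cccc(Cl)c2)=[CH:9][N:1]1C(=O)C(F)(F)F`.

As drawn, from left to right, this step is a 1,3-dipolar cycloaddition of an azomethine imine to an alkyne.

Two new bonds close the ring: C5-C3 forms at the methylene end, and N1-C9 forms at the terminal alkyne carbon. C5-N4 drops to a single bond, and C3-C9 is drawn as a double bond in the product. N4 and N1 stay joined, so the product is a five-membered ring of N4, C5, C3, C9 and N1, with the methyl group on N4, the trifluoroacetyl group on N1 and the chlorophenyl group on C3.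

How high is the saddle point between these structures? How far does that number differ from one level to another while the geometries stay the same? The saddle point and the minima on both sides were optimised at B3LYP-D3(BJ)/def2-SVP, and each other level named below is a single point on those geometries. For what follows, here the level is B3LYP-D3(BJ)/def2-SVP in the gas phase, energies are told in electronic energy and a barrier is measured from the separated molecules, save where something else is named.

Four other levels stand beside this one. The level that shares the basis set of the geometry's own level comes first: going from B3LYP-D3(BJ)/def2-SVP to PBE0-D3(BJ)/def2-SVP//B3LYP-D3(BJ)/def2-SVP, in electronic energy in the gas phase, lowers the barrier, counted from the separated molecules, by 1.2 kcal/mol. The next level has a functional and a basis set of its own: going from B3LYP-D3(BJ)/def2-SVP to ωB97X-D/6-311+G(d,p)//B3LYP-D3(BJ)/def2-SVP, in electronic energy in the gas phase, raises the barrier, counted from the separated molecules, by 5.3 kcal/mol. Two levels with one functional and two basis sets close the series. For the first of them, going from B3LYP-D3(BJ)/def2-SVP to M06-2X/6-311+G(d,p)//B3LYP-D3(BJ)/def2-SVP, in electronic energy in the gas phase, raises the barrier, counted from the separated molecules, by 4.6 kcal/mol. For the second, going from B3LYP-D3(BJ)/def2-SVP to M06-2X/def2-TZVP//B3LYP-D3(BJ)/def2-SVP, in electronic energy in the gas phase, raises the barrier, counted from the separated molecules, by 6.6 kcal/mol.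

Now the barriers themselves, opening with the level of the geometry and then taking the same order. The step has a barrier of 7.2 kcal/mol above the separated molecules, in electronic energy at B3LYP-D3(BJ)/def2-SVP in the gas phase. The first single point comes to a barrier of 6.0 kcal/mol above the separated molecules, in electronic energy at PBE0-D3(BJ)/def2-SVP//B3LYP-D3(BJ)/def2-SVP in the gas phase. Next stands a barrier of 12.5 kcal/mol above the separated molecules, in electronic energy at ωB97X-D/6-311+G(d,p)//B3LYP-D3(BJ)/def2-SVP in the gas phase. The third single point yields a barrier of 11.8 kcal/mol above the separated molecules, in electronic energy at M06-2X/6-311+G(d,p)//B3LYP-D3(BJ)/def2-SVP in the gas phase. The series ends with a barrier of 13.8 kcal/mol above the separated molecules, in electronic energy at M06-2X/def2-TZVP//B3LYP-D3(BJ)/def2-SVP in the gas phase.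

What separates the two ends of the step, the reactants and the five-membered ring? The same structures give a -62.0 kcal/mol reaction energy between the separate, relaxed molecules of the two sides, in electronic energy at B3LYP-D3(BJ)/def2-SVP in the gas phase. The first single point comes to a -70.8 kcal/mol reaction energy between the separate, relaxed molecules of the two sides, in electronic energy at PBE0-D3(BJ)/def2-SVP//B3LYP-D3(BJ)/def2-SVP in the gas phase. Next stands a -59.5 kcal/mol reaction energy between the separate, relaxed molecules of the two sides, in electronic energy at ωB97X-D/6-311+G(d,p)//B3LYP-D3(BJ)/def2-SVP in the gas phase. The third single point yields a -57.1 kcal/mol reaction energy between the separate, relaxed molecules of the two sides, in electronic energy at M06-2X/6-311+G(d,p)//B3LYP-D3(BJ)/def2-SVP in the gas phase. The series ends with a -56.2 kcal/mol reaction energy between the separate, relaxed molecules of the two sides, in electronic energy at M06-2X/def2-TZVP//B3LYP-D3(BJ)/def2-SVP in the gas phase.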